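In `C[C:1](=[O:3])[O:2][C@H:6]([CH2:7]C(F)(F)F)C(C)=O`, C6 carries an acetyl group and the acetate oxygen O2, while the neighbouring C7 carries a trifluoromethyl group and the hydrogen H7. The step under discussion is drawn as `CC(=O)[C@H:6]([O:2][C:1](C)=[O:3])[CH2:7]C(F)(F)F>>C[C:1]([OH:3])=[O:2].CC(=O)/[CH:6]=[CH:7]\C(F)(F)F`.

As drawn, from left to right, this step is an ester pyrolysis (syn elimination of an acid from a carboxylic or carbonic ester).

The structures fix the bond changes: H7-O3 forms, while H7-C7 and C6-O2 break. C7-C6 rises to a double bond, O2-C1 rises to a double bond, and C1-O3 drops to a single bond. In the calculated transition state the reacting atoms form a ring of six atoms, and the acetyl carbonyl group on C6 is s-cis.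

A forecast from the structures alone weighed the groups against one another. The forecaster reasoned that the trifluoromethyl group on C7 would pull electron density from H7 and make it easier to transfer. The forecaster expected the acetyl group on C6 to help through conjugation with the forming double bond. The forecaster judged that the cis placing of the acetyl and trifluoromethyl groups in the product would work against this at the transition state. The forecaster concluded that the barrier should lie below that of a plain alkyl acetate.

The forecaster reasoned that trading a carbon-oxygen bond and a carbon-hydrogen bond for an oxygen-hydrogen bond and a carbon-carbon pi bond would cost energy. It expected conjugation to recover part of that cost, and it thought the cis placing would take some back.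

The first question is the height of the saddle point. Here, energies are given in electronic energy at ωB97M-V/def2-TZVP//B3LYP-D3(BJ)/def2-SVP in the gas phase and a barrier is counted from the reactant at its lowest located minimum, unless something else is named. The calculation gives a barrier that comes to 56.6 kcal/mol in electronic energy above the reactant at its lowest located minimum at ωB97M-V/def2-TZVP//B3LYP-D3(BJ)/def2-SVP in the gas phase.

The blind forecast of 41.0 kcal/mol for the barrier in electronic energy above the reactant at its lowest located minimum at ωB97M-V/def2-TZVP//B3LYP-D3(BJ)/def2-SVP in the gas phase came out 15.6 kcal/mol too low.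

Counting from a second zero yields a barrier that comes to 56.6 kcal/mol in electronic energy above the minimum at the reactant end of the path at ωB97M-V/def2-TZVP//B3LYP-D3(BJ)/def2-SVP in the gas phase.

The method can be varied next. Level after level on the same structures (the saddle point and the minima on both sides, from B3LYP-D3(BJ)/def2-SVP), the barrier in electronic energy above the reactant at its lowest located minimum in the gas phase reads 51.9 kcal/mol at B3LYP-D3(BJ)/def2-SVP, 51.1 kcal/mol at B3LYP-D3(BJ)/def2-TZVP, 56.4 kcal/mol at ωB97X-D/6-311+G(d,p) and 56.6 kcal/mol at ωB97M-V/def2-TZVP. In electronic energy in the gas phase, the change from B3LYP-D3(BJ)/def2-SVP to B3LYP-D3(BJ)/def2-TZVP//B3LYP-D3(BJ)/def2-SVP moves the barrier, counted from the reactant at its lowest located minimum, by 0.8 kcal/mol: the two values count as about the same. In a second comparison, in electronic energy in the gas phase, the change from B3LYP-D3(BJ)/def2-SVP to ωB97X-D/6-311+G(d,p)//B3LYP-D3(BJ)/def2-SVP raises the barrier, counted from the reactant at its lowest located minimum, by 4.5 kcal/mol.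

The step leads on to its products. The path ends with an 18.5 kcal/mol reaction energy in electronic energy between the minima at the two ends of the path at ωB97M-V/def2-TZVP//B3LYP-D3(BJ)/def2-SVP in the gas phase. The step also shows an 18.2 kcal/mol reaction energy in electronic energy between the minima at the two ends of the path at B3LYP-D3(BJ)/def2-SVP in the gas phase. The step also has a 24.9 kcal/mol reaction energy in electronic energy between the separate, relaxed molecules of the two sides at ωB97M-V/def2-TZVP//B3LYP-D3(BJ)/def2-SVP in the gas phase.

The blind forecast of 12.0 kcal/mol for the reaction energy in electronic energy between the separate, relaxed molecules of the two sides at ωB97M-V/def2-TZVP//B3LYP-D3(BJ)/def2-SVP in the gas phase came out 12.9 kcal/mol too low.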